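At the reactant end of the path, before any bond has started to change, there are two molecules. The reaction as drawn is `[CH2:6]=[N+:7]=[N-:2].CC[C:1](C(=O)OC)=[CH2:3]>>CC[C@:1]1(C(=O)OC)[N:2]=[N:7][CH2:6][CH2:3]1`.

The step drawn here, read from left to right, is a 1,3-dipolar cycloaddition of a diazo compound to an alkene.

What is each molecule? The diazo compound `[CH2:6]=[N+:7]=[N-:2]` is a chain of three heavy atoms: C6, N7 and N2. C6 carries two hydrogens and is bonded to N7, which stands in the middle of the chain and bears a positive formal charge. N2, at the other end, bears a negative formal charge. The alkene `CC[C:1](C(=O)OC)=[CH2:3]` has its double bond between C1 and C3.

What sits at the reacting atoms of the alkene? C3 is a methylene end with two hydrogens. C1 carries no hydrogen. It bears an ethyl group, joined through that group's methylene carbon, and a methyl ester group, joined through its carbonyl carbon. Both groups of the alkene stand on C1, and C3 bears neither.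

Which bonds form? C6-C3 is a new bond that joins the two methylene carbons. N2-C1 is a new bond that joins the outer nitrogen of the diazo compound to the alkene carbon holding the ethyl and ester groups.

Which bonds change in order? Nothing in the drawing breaks outright. C6-N7 drops to a single bond, and C3-C1 drops to a single bond.

What stands at the product end? The product `CC[C@:1]1(C(=O)OC)[N:2]=[N:7][CH2:6][CH2:3]1` is a ring that runs from C1 through N2, N7, C6 and C3 and back to C1. A double bond is drawn between N7 and N2, and the drawing puts no formal charge on either nitrogen. C6 and C3 are now ring methylene groups. C1 carries four different groups: N2, C3, the ethyl group and the ester group.

How far along the path from the two molecules to this ring does the saddle point lie, and where does that place the step among others of its class?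

How far a bond has come means the share that it has made of its change in Wiberg bond order between the path's two ends; energies are electronic, at B3LYP-D3(BJ)/def2-SVP, in the gas phase, counted from the complex of the two partners. The barrier comes to 12.7 kcal/mol, the reaction energy to -26.3 kcal/mol. At the saddle point C6-C3 measures 2.16 Å (bond order 0.39) and N2-C1 measures 2.47 Å (bond order 0.20).

The 657 steps of its class, computed alike, have a median of 34% for how far the two forming bonds have come at the saddle point, and eight of ten lie between 27% and 39%; here it is 30% on the mean: this step lies inside that span. Of these steps the half with a reaction energy of -23.3 kcal/mol or under has its saddle points at a median of 32%, the other half at 37%: in this class the bonds have come less far at the saddle points of the more downhill steps; this step is of the more downhill half. Three classes, computed alike and ordered by their median reaction energies, each with that median and, behind it, the median of how far the bonds have come at its saddle points: a Curtius rearrangement, 165 steps: -47.7 kcal/mol, 35%; this step's class, 657 steps: -23.3 kcal/mol, 34%; a Cope rearrangement, 509 steps: -2.0 kcal/mol, 49%. In this step's class the bonds have come within 7 points of the class's median in eight of ten or more of the steps: so much to allow for on a next step of the class; less far the more downhill that next step is. For steps of this kind the more reliable ωB97M-V/def2-TZVP puts the reaction energy about 8 kcal/mol lower than B3LYP-D3(BJ)/def2-SVP does, which would make it about -34 kcal/mol for this step. At ωB97M-V/def2-TZVP the median reaction energy for this step's class would be about -31 kcal/mol in place of -23.3 kcal/mol. At ωB97M-V/def2-TZVP the median reaction energy for the Curtius rearrangement would be about -56 kcal/mol in place of -47.7 kcal/mol.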